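Problem as set: the two molecules react in a single step, `[H]/N=[CH:3]\[CH:7]=N\[H].[NH2:9][C:5]#[N:1]>>N=[CH2:3].[H]/N=[CH:7]/[N:1]=[C:5]=[NH:9]`. How high is the barrier, and what is the reaction energy between the two sides? Unless something else is named, an energy here is an electronic energy at M06-2X/def2-TZVP on geometries from B3LYP-D3(BJ)/def2-SVP in the gas phase, and a barrier is counted from the separated molecules.

Solution. Start by naming the players: partner A is `[N:1]#[C:5][NH2:9]`, which bears N1, C5, H9 and N9, and partner B is `[H]/N=[CH:3]\[CH:7]=N\[H]`, which bears C3 and C7. Reading the drawn structures, H9 leaves N9 and ends up on C3. N1 attaches to C7. The C7-C3 bond breaks, so the diimine falls into two pieces, one of which leaves with H9 and the other stays on what was the cyano nitrogen. The reacting atoms H9, N9, C5, N1, C7 and C3 close a ring of six atoms at the transition state.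

What would one say without numbers? The forecaster pictured a cyclic group transfer that could run in a single go. The forecaster reasoned that cleaving a carbon-carbon single bond outright should be costly, and that the products would offer hardly any pull to offset it. It thought the N-H bond of the amino group would be hard to give up, and that the cyano nitrogen should be a weak nucleophile toward a mildly electrophilic imine carbon. The barrier was therefore expected to lie above that of ordinary pericyclic steps. For the geometry, the forecaster pictured the carbon-carbon bond stretched but not yet severed. The hydrogen was expected to be roughly midway in its transfer, and it should sit somewhat closer to its new carbon than to the old nitrogen.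

Now the computed values. The climb comes out as a 92.9 kcal/mol barrier in electronic energy above the separated molecules at M06-2X/def2-TZVP//B3LYP-D3(BJ)/def2-SVP in the gas phase. The blind forecast of 52.0 kcal/mol for the barrier in electronic energy above the separated molecules at M06-2X/def2-TZVP//B3LYP-D3(BJ)/def2-SVP in the gas phase lies 40.9 kcal/mol under the calculated value. Where the cost sits is a question for the two partners separately: the electronic distortion energy of partner B at B3LYP-D3(BJ)/def2-SVP in the gas phase, 67.2 kcal/mol, is larger than that of partner A, 60.3 kcal/mol. Against that stands an electronic interaction energy of -44.7 kcal/mol between the two distorted partners at the transition state at B3LYP-D3(BJ)/def2-SVP in the gas phase.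

Geometry of the saddle point next: the optimised structure has H9-C3 at 1.24 Å and N1-C7 at 2.16 Å and N9-H9 at 1.49 Å and C7-C3 at 2.03 Å at the transition state. On the hydrogen's new contact, the forecast of 1.50 Å for H9-C3 is 0.26 Å longer than the calculated value. The forecast of 2.05 Å for C7-C3 is 0.02 Å longer than the calculated value and counts as a hit.

How far are the bonds? Note for later that the bond orders are of Wiberg's kind, in the IAO basis and the charges are IAO charges, at B3LYP-D3(BJ)/def2-SVP. In those terms H9-C3 has made 65% of its change in bond order at the transition state, while N1-C7 has made 25% of its change in bond order. As for the sequence, along the path C7-C3 changes before N1-C7. The mode itself has a single imaginary frequency of 973i cm-1, and of the stretching of the four forming and breaking bonds in the imaginary mode, N9-H9 makes up 53%.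

In short: a barrier of 92.9 kcal/mol in electronic energy above the separated molecules at M06-2X/def2-TZVP//B3LYP-D3(BJ)/def2-SVP in the gas phase; a reaction energy of 6.6 kcal/mol in electronic energy between the separate, relaxed molecules of the two sides at M06-2X/def2-TZVP//B3LYP-D3(BJ)/def2-SVP in the gas phase.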